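Which bonds have to be made and which broken in `COC[N:2]=[N+:3]=[N-:7].c1coc(C[C:4]#[CH:9])n1>>COC[n:2]1[n:3][n:7][cH:9][c:4]1Cc1ncco1`? As drawn, from left to right, this step is a 1,3-dipolar cycloaddition of an azide to an alkyne. You make two bonds, N2-C4 and N7-C9, and the drawing marks none as broken. What is the left-hand molecule? It is methoxymethyl azide, with a chain of three nitrogens: N2 carries the methoxymethyl group, N3 stands in the middle with a formal positive charge, and N7 is the end nitrogen with a formal negative charge. And its partner? That is a terminal alkyne, with C4 and C9 joined by the triple bond C4-C9. C9 is the end carbon and carries one hydrogen. C4 carries a methylene group, and that methylene is joined to an oxazole ring at the carbon between the ring's oxygen and nitrogen. What do you get on the right? A five-membered triazole ring of N2, N3, N7, C9 and C4, with N3-N7 and C4-C9 as ring bonds. Where do the groups stand? The methoxymethyl group on N2 and the oxazolylmethyl group on C4 occupy neighbouring ring atoms, and the hydrogen stands on C9. The structures are the gas-phase ones throughout, and a solvent model is laid on them in single-point calculations; as its zero a barrier has the separated molecules; the barriers told here are electronic energies, all at B3LYP-D3(BJ)/def2-SVP. This step has a barrier of 10.5 kcal/mol in the gas phase and one of 13.1 kcal/mol in a conductor-like polarizable continuum model of acetonitrile: the change of medium shifts the barrier by +2.6 kcal/mol. Looking at all 486 counted steps of this class, the barrier shifts by a median of +2.0 kcal/mol, in eight of ten steps by +1.0 kcal/mol to +3.1 kcal/mol; this step belongs to those counted and lies within that span. If a further step of this class is in question, add 2.0 kcal/mol to its barrier in the gas phase to estimate the one in the conductor-like model of acetonitrile, plus or minus 1.1 kcal/mol (so far does the span reach from its median); the margin speaks of the shift alone and leaves open whether the continuum model is right; at 1.1 kcal/mol the margin is over half of the median's 2.0 kcal/mol: the rule says which way the barrier shifts rather than how far. Carried out on this step, the rule gives 10.5 kcal/mol plus 2.0 kcal/mol, that is 12.5 kcal/mol, beside 13.1 kcal/mol computed in the conductor-like model of acetonitrile, so that 0.6 kcal/mol lies between the two, inside the margin; without the 2.0 kcal/mol of the rule the gap is 2.6 kcal/mol.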